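`[CH:1]#[N+:2][O-:4].CC/[CH:3]=[CH:5]/C=O>>CC[C@@H:3]1[CH:1]=[N:2][O:4][C@H:5]1C=O`

`C=C[C:1]#[N+:2][O-:4].CC/[CH:3]=[CH:5]/C=O>>C=C[C:1]1=[N:2][O:4][C@H:5](C=O)[C@H:3]1CC`

Read from left to right, both reactions drawn here are of one class: each is a 1,3-dipolar cycloaddition of a nitrile oxide to an alkene.

Single change between the two: the hydrogen member carries a hydrogen on C1, and the vinyl member carries a vinyl group there. Everything else in the two drawings is the same, except that the products are drawn with mirror-image configurations at C3 and C5; the hand is arbitrary, as each reaction gives both enantiomers. In each nitrile oxide, C1 is triple-bonded to N2, N2 carries a formal positive charge, and O4, bonded to N2, carries a formal negative charge. The partner in both is the same unsaturated aldehyde: a five-carbon chain with C3 and C5 joined by a trans double bond, an ethyl group on C3 and the aldehyde group on C5. Two bonds form, C1-C3 and O4-C5, and none is drawn as breaking. C3-C5 drops to a single bond, and C1-N2 is drawn double in the product. The vinyl group stands directly on C1, an atom that gains a bond; its own double bond is drawn unchanged on both sides. Each product is an isoxazoline, a ring of five atoms running C1, N2, O4, C5, C3, with no formal charges. The ethyl group stays on C3, the aldehyde group on C5, and the hydrogen or the vinyl group on C1. Both C3 and C5 are stereocentres in the products.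

Electronic energy and the gas phase hold for every barrier here; at 1.0 kcal/mol or less a gap counts as too close to call; the geometries come from B3LYP-D3(BJ)/def2-SVP for both levels; either member's barrier starts from the separated molecules.

At B3LYP/def2-SVP the barrier is 15.0 kcal/mol for the hydrogen member and 16.3 kcal/mol for the vinyl member; the gap is 1.3 kcal/mol, and the lower barrier is the hydrogen member's.

The hydrogen member comes to a barrier of 9.3 kcal/mol at B3LYP-D3(BJ)/def2-SVP, the vinyl member to one of 8.9 kcal/mol; with 0.4 kcal/mol between the two, the barriers are too close to call.

The hydrogen member's barrier moves by -5.7 kcal/mol from B3LYP/def2-SVP to B3LYP-D3(BJ)/def2-SVP, the vinyl member's by -7.4 kcal/mol; the gap between the two, counted as the vinyl member's barrier less the hydrogen member's, changes from +1.3 kcal/mol to -0.4 kcal/mol, by 1.7 kcal/mol.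

Over 781 counted pairs, made of 884 reactions of this class, the sizes of the moves have these medians: 7.6 kcal/mol for a barrier, 0.5 kcal/mol for a gap; for eight of ten gaps the move is 1.2 kcal/mol or less; of the 420 pairs whose gap is called at B3LYP/def2-SVP, the order is kept at B3LYP-D3(BJ)/def2-SVP by 353, turned round by 8 and too close to call for 59; this pair is one of those counted.

Turning to a further pair of the class, what the gap is at B3LYP/def2-SVP serves as the estimate at B3LYP-D3(BJ)/def2-SVP, and 1.2 kcal/mol is what eight of ten keep within; a single barrier is another matter: its median move, 7.6 kcal/mol, is at least twice the gap's, 0.5 kcal/mol; what is counted is how the change of level carries through a pair, not the error of either level.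

Worked on this pair: a move of 1.7 kcal/mol, beyond the 1.2 kcal/mol that eight of ten keep; the order of the two is called at B3LYP/def2-SVP and too close to call at B3LYP-D3(BJ)/def2-SVP.

How often such an estimate holds was counted on some computed cases of the class; for further cases it may hold less often.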